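`CCC[n:8]1[n:4][n:2][c:3](C(F)(F)F)[n:9]1`

Let me look at what is drawn. A propyl group sits on N8 and a trifluoromethyl group sits on C3. The ring has five atoms, in the order N8, N4, N2, C3, N9. The reaction as drawn is `CCC[n:8]1[n:4][n:2][c:3](C(F)(F)F)[n:9]1>>CCC[N-:8][N+:9]#[C:3]C(F)(F)F.[N:4]#[N:2]`. As drawn, from left to right, this step is a loss of dinitrogen from a 2,5-disubstituted tetrazole to a nitrile imine. Two bonds break: C3-N2 and N8-N4. N4 and N2 leave as dinitrogen. N8, N9 and C3 stay behind as one chain, with the propyl group at one end and the trifluoromethyl group at the other.

What would someone expect from these structures alone? The forecaster reasoned that opening the stable delocalized ring would cost energy before the new triple bonds exist. The forecaster judged that the propyl group would help N8 very little. The forecaster thought that the trifluoromethyl group at C3 would push the barrier upward. The forecaster argued that the strong triple bond of dinitrogen would lower the barrier. The forecaster concluded that these pushes would balance near a single value. For the reaction energy, the forecaster reasoned that losing the ring and making a high-energy dipole would roughly cancel the gain from dinitrogen. That should leave the step on the uphill side.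

Now I need an energy. Barriers are counted from the reactant at its lowest located minimum; unless something else is named they are given in electronic energy, in the gas phase, at ωB97M-V/def2-TZVP//B3LYP-D3(BJ)/def2-SVP. The calculation gives a 53.3 kcal/mol barrier in electronic energy above the reactant at its lowest located minimum at ωB97M-V/def2-TZVP//B3LYP-D3(BJ)/def2-SVP in the gas phase. The blind forecast of 40.0 kcal/mol for the barrier in electronic energy above the reactant at its lowest located minimum at ωB97M-V/def2-TZVP//B3LYP-D3(BJ)/def2-SVP in the gas phase came out 13.3 kcal/mol too low.

Does the starting point matter? I move the zero and write down a 53.3 kcal/mol barrier in electronic energy above the minimum at the reactant end of the path at ωB97M-V/def2-TZVP//B3LYP-D3(BJ)/def2-SVP in the gas phase.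

Next I keep the geometries and change the level. On the geometries optimised at B3LYP-D3(BJ)/def2-SVP, the saddle point's and those of the minima on both sides, the barrier in electronic energy above the reactant at its lowest located minimum in the gas phase comes to 45.5 kcal/mol at B3LYP-D3(BJ)/def2-SVP, 44.8 kcal/mol at B3LYP-D3(BJ)/6-31G(d), 42.2 kcal/mol at B3LYP-D3(BJ)/def2-TZVP, 52.5 kcal/mol at PBE0-D3(BJ)/def2-TZVP and 53.3 kcal/mol at ωB97M-V/def2-TZVP. I take the shifts one at a time, against the level of the geometry. I stay with the same functional for two of them. Going from B3LYP-D3(BJ)/def2-SVP to B3LYP-D3(BJ)/6-31G(d)//B3LYP-D3(BJ)/def2-SVP, in electronic energy in the gas phase, moves the barrier, counted from the reactant at its lowest located minimum, by 0.8 kcal/mol, which counts as about the same. Going from B3LYP-D3(BJ)/def2-SVP to B3LYP-D3(BJ)/def2-TZVP//B3LYP-D3(BJ)/def2-SVP, in electronic energy in the gas phase, lowers the barrier, counted from the reactant at its lowest located minimum, by 3.3 kcal/mol. Then I change the functional. Going from B3LYP-D3(BJ)/def2-SVP to PBE0-D3(BJ)/def2-TZVP//B3LYP-D3(BJ)/def2-SVP, in electronic energy in the gas phase, raises the barrier, counted from the reactant at its lowest located minimum, by 7.0 kcal/mol.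

Where does the step lead? The step costs a 26.2 kcal/mol reaction energy in electronic energy between the minima at the two ends of the path at ωB97M-V/def2-TZVP//B3LYP-D3(BJ)/def2-SVP in the gas phase. The calculation reports a 24.5 kcal/mol reaction energy in electronic energy between the minima at the two ends of the path at B3LYP-D3(BJ)/def2-SVP in the gas phase. I also write down a 27.0 kcal/mol reaction energy in electronic energy between the separate, relaxed molecules of the two sides at ωB97M-V/def2-TZVP//B3LYP-D3(BJ)/def2-SVP in the gas phase. The blind forecast of 8.0 kcal/mol for the reaction energy in electronic energy between the separate, relaxed molecules of the two sides at ωB97M-V/def2-TZVP//B3LYP-D3(BJ)/def2-SVP in the gas phase came out 19.0 kcal/mol too low.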